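At the reactant end of the path lies the anion `CC(C)C[C:1]1([C:9](=[O:4])[N-:7][Cl:6])CC1`, and here the drawing is taken at its word and no further. N7 carries the formal negative charge and is bonded to Cl6 and to the carbonyl carbon C9. C9 holds O4 and is attached to C1, a ring carbon that also carries the branched alkyl chain. The ring of this anion is three-membered.

The step as drawn is `CC(C)C[C:1]1([C:9](=[O:4])[N-:7][Cl:6])CC1>>CC(C)C[C:1]1([N:7]=[C:9]=[O:4])CC1.[Cl-:6]`. As drawn, from left to right, this step is a Hofmann rearrangement of an N-haloamide anion to an isocyanate and a halide ion.

Now read the two sides atom by atom. C1-N7 forms, C1-C9 breaks and N7-Cl6 breaks. C9-N7 rises to a double bond. On the left, N7 is bonded to C9 and Cl6; on the right, it is bonded to C9 and C1. In the isocyanate `CC(C)C[C:1]1([N:7]=[C:9]=[O:4])CC1`, C9 stands between N7 and O4, and Cl6 has become the ion `[Cl-]`. The chain and the ring are drawn alike on both sides.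

The drawing alone leaves heights and timing open, and each claim on them needs a number. For what comes now, energies are given in electronic energy at B3LYP-D3(BJ)/ma-def2-SVP (with p functions on hydrogen) in a conductor-like polarizable continuum model of water and a barrier is counted from the minimum at the reactant end of the path, unless something else is named; the geometries were optimised in that medium too. On the bonds, bond orders are Wiberg bond orders in the IAO basis.

Where do C1, C9, N7 and Cl6 stand near the reactant end? At 2% of the stretch of the path in which the bonds change, the electronic energy at B3LYP-D3(BJ)/ma-def2-SVP (with p functions on hydrogen) in a conductor-like polarizable continuum model of water is 4.3 kcal/mol above the minimum at the reactant end of the path, with C1-N7 at 2.33 Å (bond order 0.04), C1-C9 at 1.56 Å (0.87), N7-Cl6 at 1.99 Å (0.82).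

Where does the transition state lie? The transition state comes at 34% of the stretch of the path in which the bonds change. How high does it stand? The calculation gives a 12.9 kcal/mol barrier at B3LYP-D3(BJ)/ma-def2-SVP (with p functions on hydrogen) in a conductor-like polarizable continuum model of water, in electronic energy, above the minimum at the reactant end of the path. Right beside it stands a 20.1 kcal/mol barrier at ωB97M-V/def2-TZVP//B3LYP-D3(BJ)/ma-def2-SVP (with p functions on hydrogen) in a conductor-like polarizable continuum model of water, in electronic energy, above the minimum at the reactant end of the path.

How much of the bond change has happened at that saddle point? The three forming and breaking bonds have made 41% of their change in bond order at the transition state, on average: by that measure (under 40% early, over 60% late) it is central; where it lies on the way, in per cent of the stretch, is another measure. Which has gone further there, N7-Cl6 or C1-N7? N7-Cl6 is further along than C1-N7 at the transition state. And what of C1-C9 against N7-Cl6? At the transition state, C1-C9 is less advanced than N7-Cl6.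

Do N7-Cl6 and C1-N7 change together, or one after the other? Along the path N7-Cl6 changes before C1-N7. Where exactly does N7-Cl6 reach its midpoint? N7-Cl6 is half changed at 27% of the stretch of the path in which the bonds change. And C1-N7? C1-N7 is half changed at 49% of that stretch. And C1-C9? C1-C9 is half changed at 46% of that stretch. Along the path the bonds change in one stage.

What remains of N7-Cl6 further along, and how do C1-N7 and C1-C9 stand there? At 52% of the stretch of the path in which the bonds change, the electronic energy at B3LYP-D3(BJ)/ma-def2-SVP (with p functions on hydrogen) in a conductor-like polarizable continuum model of water is 5.2 kcal/mol above the minimum at the reactant end of the path, with C1-N7 at 1.84 Å (bond order 0.53), C1-C9 at 1.79 Å (0.37), N7-Cl6 at 2.67 Å (0.06). From the point at 52% of that stretch the energy has 51.9 kcal/mol yet to fall to the minimum at the product end of the path. The step carries a -46.7 kcal/mol reaction energy at B3LYP-D3(BJ)/ma-def2-SVP (with p functions on hydrogen) in a conductor-like polarizable continuum model of water, in electronic energy, between the minima at the two ends of the path. This step's reaction energy is better taken from ωB97M-V/def2-TZVP, which on the same geometries gives -38.5 kcal/mol.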